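Question: how high is the barrier when `[CH2:2]=[CH:5]/[CH:4]=[CH:6]\C#N` adds to `N#C[C:7]#[C:1]C#N`, and what does that number depend on?

Read the structures as drawn. In the diene, C6 carries a cyano group and C2 is a plain methylene end; C4 and C5 lie between them. In the alkyne, C7 and C1 each carry a cyano group. The bonds C2-C7 and C6-C1 form, so a ring closes, giving `N#CC1=C(C#N)[C@H](C#N)C=CC1`. At the transition state the reacting atoms form a ring of six atoms.

The forecaster reasoned that the two cyano groups on the alkyne should make it a very reactive partner. It reasoned that the cyano group on C6 would pull electron density out of the diene and weaken the match. The forecaster thought that bending the linear alkyne would add a further cost. For the reaction energy, the forecaster argued that turning two pi bonds into two sigma bonds should release much energy, and that the new double bond would stay conjugated with both cyano groups.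

Before any energy, the convention: barriers are counted from the separated molecules; unless something else is named they are given in electronic energy, in the gas phase, at ωB97M-V/def2-TZVP//B3LYP-D3(BJ)/def2-SVP. For the saddle point the calculation gives a barrier in electronic energy above the separated molecules at ωB97M-V/def2-TZVP//B3LYP-D3(BJ)/def2-SVP in the gas phase that comes to 22.1 kcal/mol. On the height of the climb, the blind forecast of 18.0 kcal/mol for the barrier in electronic energy above the separated molecules at ωB97M-V/def2-TZVP//B3LYP-D3(BJ)/def2-SVP in the gas phase was 4.1 kcal/mol too low. The product side shows a reaction energy of -61.7 kcal/mol in electronic energy between the separate, relaxed molecules of the two sides at ωB97M-V/def2-TZVP//B3LYP-D3(BJ)/def2-SVP in the gas phase. The blind forecast of -45.0 kcal/mol for the reaction energy in electronic energy between the separate, relaxed molecules of the two sides at ωB97M-V/def2-TZVP//B3LYP-D3(BJ)/def2-SVP in the gas phase was 16.7 kcal/mol too high.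

Now the kind of energy. For the zero-point term, going from electronic energy to electronic energy with zero-point energy at B3LYP-D3(BJ)/def2-SVP in the gas phase moves the barrier, counted from the separated molecules, by 0.9 kcal/mol, which counts as about the same. The enthalpy of activation is the difference in enthalpy between the transition state and the starting point, that is, the electronic energy with zero-point and thermal terms included. Here going from electronic energy to enthalpy at B3LYP-D3(BJ)/def2-SVP in the gas phase moves the barrier, counted from the separated molecules, by 0.2 kcal/mol, which counts as about the same. One step on, going from electronic energy to free energy (harmonic, 1 atm) at B3LYP-D3(BJ)/def2-SVP in the gas phase raises the barrier, counted from the separated molecules, by 12.2 kcal/mol. With the other treatment of the low modes, going from electronic energy to free energy (low modes after Grimme, 1 atm) at B3LYP-D3(BJ)/def2-SVP in the gas phase raises the barrier, counted from the separated molecules, by 12.6 kcal/mol. Changing the standard state leads to a barrier in free energy (harmonic, 1 M) above the separated molecules at ωB97M-V/def2-TZVP//B3LYP-D3(BJ)/def2-SVP in the gas phase that comes to 32.4 kcal/mol.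

Finally the starting point of the count. The two partners can form a complex, and from there one finds a barrier in electronic energy above the complex of the two partners at ωB97M-V/def2-TZVP//B3LYP-D3(BJ)/def2-SVP in the gas phase that comes to 23.1 kcal/mol. On the geometry's own level, counted from the complex of the two partners the barrier in electronic energy at B3LYP-D3(BJ)/def2-SVP in the gas phase is 2.4 kcal/mol higher than counted from the separated molecules. Keep basis-set superposition in mind: with a double-zeta basis, partners that sit close use each other's basis functions, so the complex and the saddle point both come out a few kcal/mol too low relative to the separated molecules.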